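Seeing the two structures, the forecaster thought of a cycloaddition of a three-atom unit to a triple bond. As drawn, partner A is `[CH2:6]=[N+:3](C)[N-:8]C(=O)OC`, which bears N3, C6 and N8, and partner B is `[CH:7]#[CH:1]`, which bears C1 and C7. In `COC(=O)[N-:8][N+:3](C)=[CH2:6]` the methylene carbon C6 is doubly bonded to the methylated, positively charged N3, and N3 is bonded to N8, which has the formal negative charge and the ester group. In `[CH:7]#[CH:1]` the two carbons each hold one hydrogen. C6-C7 forms and N8-C1 forms, so a five-membered ring closes, and the product is `COC(=O)N1C=CCN1C`.

How long would the forming bonds be at the saddle point? The forecaster mistook C6 for the more nucleophilic end of the three-atom unit, though in an azomethine imine like this one that end is the terminal nitrogen, N8. It reasoned that the ester group would spread the negative charge of N8 into its carbonyl group, so that, on its mistaken ranking, N8 should be the more reluctant end. The carbon-carbon contact was therefore expected to be the shorter of the two, and the nitrogen-carbon contact was expected to be the longer.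

How high would the barrier be? The forecaster judged the unsubstituted alkyne to be a dipolarophile of middling reactivity, but it judged the three-atom unit to be a reactive one. It thought that bending the linear alkyne would cost a moderate amount. From these thoughts came its guess for the barrier.

Where on the path would the saddle point lie? The forecaster expected much energy to be released, since two sigma bonds would be bought with pi bonding. It concluded that the transition state should come early.

Now to the optimised saddle point, which has a single imaginary frequency of 362i cm-1. The carbon-carbon contact comes first, and the geometry shows C6-C7 at 2.32 Å at the transition state. The forecast of 2.22 Å for C6-C7 was 0.10 Å too short, which counts as a hit.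

The other contact is that of the nitrogen. The same structure has N8-C1 at 2.24 Å. On this distance, the forecast of 2.40 Å for N8-C1 was 0.16 Å too long. The guess that the carbon-carbon contact would be the shorter of the two did not hold.

How far has the bonding come at these distances? A convention is needed here: the charges are IAO charges and the bond orders are of Wiberg's kind, in the IAO basis, at B3LYP-D3(BJ)/def2-SVP. In the calculation, C6-C7 stands at 27% of its change in bond order at the transition state, and N8-C1 stands at 22% of its change in bond order. As for the position of the saddle point, the blind forecast that the transition state would be early holds: the transition state is early.

What remains is the energy. A word on the convention: unless something else is named, an energy here is an electronic energy at ωB97M-V/def2-TZVP on geometries from B3LYP-D3(BJ)/def2-SVP in the gas phase, and a barrier is counted from the separated molecules. Ring closure comes with a reaction energy in electronic energy between the separate, relaxed molecules of the two sides at ωB97M-V/def2-TZVP//B3LYP-D3(BJ)/def2-SVP in the gas phase that comes to -68.0 kcal/mol. For the way up to the saddle point the calculation finds a barrier in electronic energy above the separated molecules at ωB97M-V/def2-TZVP//B3LYP-D3(BJ)/def2-SVP in the gas phase that comes to 6.2 kcal/mol. The blind forecast of 12.5 kcal/mol for the barrier in electronic energy above the separated molecules at ωB97M-V/def2-TZVP//B3LYP-D3(BJ)/def2-SVP in the gas phase was 6.3 kcal/mol too high.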